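`CCC[CH2:6][C:7][O:2]C`

Look at the two groups at the reacting end of this chain, a methoxy group on C7 and a propyl chain on the neighbouring C6, in the reaction as drawn: `CCC[CH2:6][C:7][O:2]C>>CCC/[CH:6]=[CH:7]/[O:2]C`. The step drawn here, read from left to right, is a 1,2-shift of hydrogen in a singlet carbene. The left-hand molecule is a straight chain of five carbons, with C7 at its end and the methoxy group attached through O2. C7 is the carbene carbon: it carries no hydrogen and has two bonds in the drawing. C6 is a methylene carbon, and H6 is one of its two hydrogens. The right-hand molecule is an isomer of the left-hand one, an enol ether, in which O2 sits on one end of a carbon-carbon double bond. The new bond is H6-C7, and H6-C6 is gone. C6-C7 rises to a double bond, and C6 and C7 each hold one hydrogen on the product side. Across that double bond, the propyl chain and the methoxy group are drawn trans. Each reaction energy is the difference between the reactant and the product, each at its lowest located minimum: what the product side has, less what the reactant side has; throughout this class one molecule becomes another; geometries, harmonic frequencies and energies are all computed at B3LYP-D3(BJ)/def2-SVP in the gas phase. This step's reaction energy: -50.5 kcal/mol in electronic energy, -48.9 kcal/mol with zero-point energy; the correction is +1.6 kcal/mol. The correction is a change in zero-point energy, the energy that every vibration keeps even at absolute zero: as many molecules leave as entered, and what changes is how stiff the vibrations are. Over all 14,077 computed steps in which one molecule becomes another, whatever their class, none larger than 26 non-hydrogen atoms, the corrections have their median at 0.0 kcal/mol; -0.9 kcal/mol to +1.8 kcal/mol holds four in five; for any such step of a class not counted here the electronic reaction energy stands as the estimate; margin 1.8 kcal/mol. For the 117 steps counted in this class alone the correction has a median of +1.6 kcal/mol and spans +0.8 kcal/mol to +2.0 kcal/mol in four cases of five; the step told here stands inside that range. Knowing the class sharpens the estimate: add 1.6 kcal/mol to the electronic reaction energy of a further step to reach the one with zero-point energy, margin 0.8 kcal/mol, that range's farthest reach from its median; neither margin says how accurate a reaction energy is at this level: each measures the spread of the correction. Here the rule by the count of molecules leaves -50.5 kcal/mol as it stands, and the calculation gives -48.9 kcal/mol: a gap of 1.6 kcal/mol, inside that rule's margin of 1.8 kcal/mol. With the class's median, -50.5 kcal/mol plus 1.6 kcal/mol, the estimate for this step, -48.9 kcal/mol, meets the computed value to the tenth; of the two the class's rule lands nearer.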